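Exam question: in the reaction `C=C[CH:9]=[C:4]=O.CCO[CH:6]=[CH2:5]>>C=C[C@@H:9]1[C:4](=O)[C@@H:6](OCC)[CH2:5]1`, which bonds change, and how high is the barrier of this step?

Answer: two new bonds have to be made, as C9-C5 forms and C4-C6 forms. Two further bonds change at these atoms: C9-C4 drops to a single bond and C6-C5 drops to a single bond. None of the four is marked as breaking.

One partner, `C=C[CH:9]=[C:4]=O`, is a ketene. Its C4 carries the oxygen and has double bonds to that oxygen and to C9, while C9 bears one hydrogen and a vinyl group. The other partner, `[CH2:5]=[CH:6]OCC`, is ethyl vinyl ether: C6 carries the ethoxy group and one hydrogen, and C5 is the terminal methylene carbon.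

C9 and C4 come from one partner, and C6 and C5 from the other, so each new bond links the two partners. C9 pairs with the methylene carbon C5, and C4 pairs with the ethoxy-bearing carbon C6.

The product `C=C[C@H:9]1[CH2:5][C@H:6](OCC)[C:4]1=O` is a cyclobutanone, with a four-membered ring of the carbons C9, C4, C6 and C5. C4 still carries its oxygen as a ketone and is flanked by C9 and C6, so the vinyl group and the ethoxy group stand on the two ring carbons next to the carbonyl. C5 lies across the ring from C4 and keeps its two hydrogens. C9 and C6 are stereocentres as drawn. The double bond of the vinyl group appears unchanged on both sides of the reaction, and the ethyl group of the ether likewise stays as it is.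

What does it cost to reach the saddle point between these structures?

No structure was relaxed in a solvent: each number there rests on single points at the gas-phase geometries and is set against the gas phase; energies are electronic, at B3LYP-D3(BJ)/def2-SVP, the barrier counted from the complex of the two partners; 0.5 kcal/mol or less counts as about the same.

The calculation gives this step a barrier of 23.3 kcal/mol in the gas phase.

For acetonitrile, the conductor-like model lowers the barrier by 2.6 kcal/mol; SMD lowers it by 2.3 kcal/mol.

For toluene, the conductor-like model lowers the barrier by 1.4 kcal/mol; SMD lowers it by 1.2 kcal/mol.

Acetonitrile leaves the barrier 1.2 kcal/mol below where toluene leaves it, both in the conductor-like model.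

Charges are IAO charges.

The labelled atoms are, as drawn, C9 and C4 of the ketene and C6 and C5 of the ether, and at them C9-C5 forms, C4-C6 forms, C9-C4 drops to a single bond and C6-C5 drops to a single bond.

Signs aside, the labelled atoms bear 0.46 e less charge at the transition state than at the reactant end of the path.

In every 100 steps computed alike whose labelled atoms bear over 0.10 e less charge, signs aside, at the transition state, acetonitrile in the conductor-like model lowers the barrier in 31, raises it in 33 and leaves it about the same in 36: this step belongs to the 31 with the lower barrier; in SMD acetonitrile lowers this step's barrier.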